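The reacting atoms form a ring of five atoms, and that ring can be built by hand from the step as drawn, `[CH2:9]=[S+:8][O-:4].c1coc([C:6]2=[CH:1]CCC2)n1>>c1coc([C@:6]23CCC[C@H:1]2[O:4][S:8][CH2:9]3)n1`. Three of its atoms come from `[CH2:9]=[S+:8][O-:4]`: the methylene carbon C9, the sulfur S8 and the oxygen O4. In this molecule C9 is double-bonded to S8, S8 carries the formal positive charge, and O4, joined to S8 by a single bond, carries the formal negative charge. The other two atoms come from `[CH:1]1=[C:6](c2ncco2)CCC1`: C6 and C1 are the two ends of its carbon-carbon double bond. C6 bears the ring with oxygen and nitrogen in it and has no hydrogen, while C1 bears one hydrogen. Both also belong to the all-carbon ring, whose three methylene groups are drawn alike on both sides.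

The step drawn here, read from left to right, is a 1,3-dipolar cycloaddition of a sulfine (a thiocarbonyl oxide) to an alkene.

Reading the two sides against each other gives the drawn changes. Two bonds form, C9-C6 and O4-C1. C9-S8 drops to a single bond. C6-C1 drops to a single bond. The product, `c1coc([C@:6]23CCC[C@H:1]2[O:4][S:8][CH2:9]3)n1`, holds a new ring that runs from C9 through S8, O4, C1 and C6 back to C9, and it shares C6-C1 with the old carbon ring. In the product S8 and O4 carry no formal charge, and C6 is bonded to four carbons.

Energies are given in electronic energy at B3LYP-D3(BJ)/def2-SVP in the gas phase, unless something else is named, and a barrier is counted from the complex of the two partners. In the same way, the charges are IAO charges and the bond orders are of Wiberg's kind, in the IAO basis.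

With the drawn changes in hand, the path can be followed from the reactant end. Where on it does the transition state lie? The transition state lies at 43% of the stretch of the path in which the bonds change.

What do the two forming bonds, C9-C6 and O4-C1, look like at that saddle point? 43% into the stretch of the path in which the bonds change, the electronic energy at B3LYP-D3(BJ)/def2-SVP in the gas phase stands at 16.4 kcal/mol above the complex of the two partners; C9-C6 is 2.31 Å long (bond order 0.33), O4-C1 is 2.07 Å long (0.36).

How high is the climb to that saddle point? The calculation gives a barrier in electronic energy above the complex of the two partners at B3LYP-D3(BJ)/def2-SVP in the gas phase that comes to 16.4 kcal/mol. Beside it stands a barrier in electronic energy above the complex of the two partners at ωB97M-V/def2-TZVP//B3LYP-D3(BJ)/def2-SVP in the gas phase that comes to 23.9 kcal/mol.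

How far have the bond changes come there? Judged by how far the bond changes have come at the transition state, 35% on average (under 40% early, over 60% late), the transition state is early; the per cent of the stretch says where it lies on the way, which is another measure.

Along the path the bonds change in one stage. The atoms to watch next are C6 and C1, the carbons that take up C9 and O4. 76% into the stretch of the path in which the bonds change, the electronic energy at B3LYP-D3(BJ)/def2-SVP in the gas phase stands at 1.6 kcal/mol below the complex of the two partners; C9-C6 is 1.94 Å long (bond order 0.75), O4-C1 is 1.73 Å long (0.77). The point at 76% of that stretch is not the path's end: its energy stands 31.5 kcal/mol above the minimum at the product end of the path. The step has a -33.1 kcal/mol reaction energy in electronic energy between the minima at the two ends of the path at B3LYP-D3(BJ)/def2-SVP in the gas phase. Oxidised sulfur needs a larger basis than def2-SVP. For steps of this kind the more reliable ωB97M-V/def2-TZVP puts the reaction energy about 4 kcal/mol higher than B3LYP-D3(BJ)/def2-SVP does, which would make it about -29 kcal/mol for this step.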